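`C[c:5]1[n:7][n:4][cH:1][n:11][n:3]1.C1CC1[CH:9]=[CH2:2]>>C[C@@:5]12[N:7]=[N:4][C@@H:1]([N:11]=[N:3]1)[CH2:2][C@H:9]2C1CC1`

`C[c:5]1[n:7][n:4][cH:1][n:11][n:3]1.CC(C)O[CH:9]=[CH2:2]>>CC(C)O[C@H:9]1[C@@:5]2(C)[N:7]=[N:4][C@H:1]([N:11]=[N:3]2)[CH2:2]1`

Each of the two reactions drawn here, read from left to right, is a Diels-Alder reaction of an azine with an alkene or allene.

One group is all that separates the two alkenes: the cyclopropyl member has a cyclopropyl group on C9, and the isopropoxy member has an isopropoxy group there. The cyclopropyl group is a three-membered carbon ring, and the isopropoxy group is an oxygen carrying a carbon with two methyl groups. The other molecule, the same in both reactions, is a methyl tetrazine, a six-membered ring of four nitrogens and two carbons. Round that ring the atoms run C5, N7, N4, C1, N11, N3; C5 carries the methyl group and C1 a hydrogen. In each alkene, C9 is double-bonded to the methylene carbon C2. In both members, C5-C9 forms and C1-C2 forms. C9-C2 drops to a single bond. N3-N11 rises to a double bond and N7-N4 rises to a double bond. The ring bonds C5-N3, C5-N7, N11-C1 and N4-C1 each drop to a single bond. The changed group sits directly on C9, an atom that takes one of the new bonds, and is attached through a ring carbon in the cyclopropyl member and through oxygen in the isopropoxy member. Each product is a bridged bicycle with C5 and C1 as bridgeheads, linked by the three two-atom bridges N7-N4, N3-N11 and C9-C2.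

The level B3LYP-D3(BJ)/def2-SVP and the gas phase apply to every barrier here; a gap is called only where it is larger than 1.0 kcal/mol; each structure is optimised at B3LYP-D3(BJ)/def2-SVP, and the harmonic frequencies are computed on it at the same level; both members' barriers are counted from the separated molecules; the free energies are for 298.15 K, each molecule taken as an ideal gas at 1 atm; from two separated molecules a barrier in free energy also counts the free motion that is lost when the two move as one at the saddle point, which the electronic energy leaves out. For the cyclopropyl member the barrier in electronic energy is 10.0 kcal/mol, for the isopropoxy member it is 7.3 kcal/mol; between the two lies a gap of 2.7 kcal/mol, the isopropoxy member being the lower. In free energy, the cyclopropyl member has a barrier of 26.5 kcal/mol and the isopropoxy member one of 24.3 kcal/mol: the two lie 2.2 kcal/mol apart, and the isopropoxy member has the lower barrier. With the change of the kind of energy the cyclopropyl member's barrier moves by +16.5 kcal/mol and the isopropoxy member's by +17.0 kcal/mol; with its sign, as the isopropoxy member's barrier less the cyclopropyl member's, the gap reads -2.7 kcal/mol and then -2.2 kcal/mol: a move of 0.5 kcal/mol. Over 319 counted pairs, made of 277 reactions of this class, the same change of the kind of energy moves a barrier by 15.9 kcal/mol in the median and a pair's gap by 0.6 kcal/mol, sizes without sign; eight of ten gaps move by 1.1 kcal/mol or less; where the gap is called in electronic energy, in 193 pairs, the order holds in free energy in 157, turns in none and is too close to call in 36; this pair is one of those counted. With a further pair of the class in view, the estimate of the gap in free energy is the gap in electronic energy, to within 1.1 kcal/mol in eight cases of ten; a single barrier is another matter: its median move, 15.9 kcal/mol, is at least twice the gap's, 0.6 kcal/mol; these numbers leave aside how near the harmonic treatment comes to the truth. The gap of this pair moves by 0.5 kcal/mol, which lies within the 1.1 kcal/mol that covers eight cases of ten; and the order stands: the lower barrier is the isopropoxy member's in electronic energy and in free energy.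

How often such an estimate holds was counted on some computed cases of the class; for further cases it may hold less often.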